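`CCC[C:5]#[N+:8][S-:3].CS[CH:1]=[CH2:9]`

Look at the structures as drawn. On one side stands the same molecule in both cases, `CCC[C:5]#[N+:8][S-:3]`, with a carbon end, C5, and a sulfur end, S3. On the other side stands a terminal alkene. What do you change? Just the group on C1: a methylthio group in `[CH2:9]=[CH:1]SC`, a formyl group in `[CH2:9]=[CH:1]C=O`. Where does that group sit? Directly on an atom that gains a bond: C5-C1 forms at C1, and S3-C9 forms at the unsubstituted terminal carbon C9.

What would you expect from the structures alone? The forecaster reasoned that this sulfur partner should prefer an alkene poor in electrons. It expected the formyl group to pull electron density out of the alkene and make it a much better acceptor. It expected the methylthio group to act as a donor that would leave neither frontier pairing strong. The forecaster reasoned that S3 reaching C9 would be a natural pairing for the formyl member and a mismatched one for the methylthio member. The forecaster concluded that the formyl member would have the lower barrier, and it guessed a definite margin as well.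

What follows is electronic energy at ωB97M-V/def2-TZVP on geometries from B3LYP-D3(BJ)/def2-SVP in the gas phase wherever nothing else is named, with each barrier counted from the separated molecules. The blind forecast that the formyl member would have the lower barrier holds: the barrier in electronic energy above the separated molecules at ωB97M-V/def2-TZVP//B3LYP-D3(BJ)/def2-SVP in the gas phase for the formyl member, 1.5 kcal/mol, is lower than that for the methylthio member, 10.9 kcal/mol. Now the margin: the blind forecast of 5.0 kcal/mol for the gap by which the formyl member would lie below the other, both barriers taken in electronic energy above the separated molecules at ωB97M-V/def2-TZVP//B3LYP-D3(BJ)/def2-SVP in the gas phase, came out 4.4 kcal/mol too small. Put side by side, the barrier in electronic energy above the separated molecules at ωB97M-V/def2-TZVP//B3LYP-D3(BJ)/def2-SVP in the gas phase of the formyl member lies 9.4 kcal/mol below that of the methylthio member.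

Now go to the two transition states. The bond orders are of Wiberg's kind, in the IAO basis and the charges are IAO charges, at B3LYP-D3(BJ)/def2-SVP. Start at C1, the atom that carries the group: C5-C1 at the transition state of the methylthio member, 2.22 Å, is shorter than that bond at the transition state of the formyl member, 2.31 Å. Then the other new bond, out at the terminal carbon: S3-C9 at the transition state of the formyl member, 2.49 Å, is shorter than that bond at the transition state of the methylthio member, 2.67 Å. Within one member, at the transition state of the methylthio member, C5-C1 and S3-C9 are about equally far along. And on the path as a whole, the transition state is early in both members.

Where does the step end? The reaction energy in electronic energy between the separate, relaxed molecules of the two sides at ωB97M-V/def2-TZVP//B3LYP-D3(BJ)/def2-SVP in the gas phase for the formyl member, -46.7 kcal/mol, is higher than that for the methylthio member, -48.8 kcal/mol.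

What about the charges? Take the two alkene carbons: the charge on C1 at the transition state of the formyl member, -0.23 e, is more positive than that at the transition state of the methylthio member, -0.27 e, and the charge on C9 at the transition state of the formyl member, -0.26 e, is more positive than that at the transition state of the methylthio member, -0.29 e. On the other partner, the charge on C5 at the transition state of the methylthio member, 0.12 e, is more negative than that at the transition state of the formyl member, 0.16 e, and the charge on S3 at the transition state of the methylthio member, 0.00 e, is more negative than that at the transition state of the formyl member, 0.07 e.

Does the charge on S3 go along with the barrier here?

In this pair the lower barrier in electronic energy above the separated molecules at ωB97M-V/def2-TZVP//B3LYP-D3(BJ)/def2-SVP in the gas phase goes with the more positive charge on S3 at the transition state.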